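In the left-hand structure of `CC(C)(C)[C:1]1=[CH:9]CCC[C@@H:6]1[N:4]=[N+:7]=[N-:5]>>CC(C)(C)[C:1]1=[CH:6]CCC[C@H:9]1[N:5]=[N+:7]=[N-:4]`, the azide group sits on C6, a ring carbon with one hydrogen, and is attached through N4. Next door is C1, which carries the tert-butyl group and is joined by a double bond to C9, a ring carbon with one hydrogen. On the right the azide group stands on C9, attached through N5, the end nitrogen that was free on the left, and the double bond lies between C1 and C6. The tert-butyl group stays on C1. So N4-C6 breaks and N5-C9 forms, while C1-C9 drops to a single bond and C6-C1 rises to a double bond.

As drawn, from left to right, this step is a [3,3]-sigmatropic shift of an allylic azide (Winstein rearrangement). The two sides of this step are mirror images of one molecule, which a drawing without stereo marks does not show: the step is degenerate.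

For a chemist planning around this azide, the questions are plain. How high is the barrier, and counted from where? How far does the figure move when the energy method changes, and when a solvent is put around the molecule? Where does the step lead?

The level is ωB97M-V/def2-TZVP//B3LYP-D3(BJ)/def2-SVP in the gas phase and the energies are given in electronic energy, unless something else is named; a barrier is counted from the reactant at its lowest located minimum. On that count, the saddle point stands at a 26.3 kcal/mol barrier in electronic energy above the reactant at its lowest located minimum at ωB97M-V/def2-TZVP//B3LYP-D3(BJ)/def2-SVP in the gas phase.

One molecule rearranges here, by itself. The path has a minimum of its own at the reactant end. The calculation gives a 26.3 kcal/mol barrier in electronic energy above the minimum at the reactant end of the path at ωB97M-V/def2-TZVP//B3LYP-D3(BJ)/def2-SVP in the gas phase.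

Next comes the energy method. Keeping the structures of the saddle point and of the minima on both sides as B3LYP-D3(BJ)/def2-SVP gave them, the barrier in electronic energy above the reactant at its lowest located minimum in the gas phase is 23.5 kcal/mol at B3LYP-D3(BJ)/def2-SVP, 26.7 kcal/mol at M06-2X/6-311+G(d,p), 26.6 kcal/mol at M06-2X/6-31G(d), 28.1 kcal/mol at ωB97X-D/def2-TZVP and 26.3 kcal/mol at ωB97M-V/def2-TZVP. Each of these can be held against the method that produced the geometries. Set against B3LYP-D3(BJ)/def2-SVP, M06-2X/6-311+G(d,p)//B3LYP-D3(BJ)/def2-SVP raises the barrier, counted from the reactant at its lowest located minimum, by 3.2 kcal/mol, both in electronic energy in the gas phase. Likewise, set against B3LYP-D3(BJ)/def2-SVP, M06-2X/6-31G(d)//B3LYP-D3(BJ)/def2-SVP raises the barrier, counted from the reactant at its lowest located minimum, by 3.1 kcal/mol, both in electronic energy in the gas phase. The third comparison runs the same way: set against B3LYP-D3(BJ)/def2-SVP, ωB97X-D/def2-TZVP//B3LYP-D3(BJ)/def2-SVP raises the barrier, counted from the reactant at its lowest located minimum, by 4.6 kcal/mol, both in electronic energy in the gas phase.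

Now a solvent goes around the molecule, with two solvents and two models of each. Going from the gas phase to a conductor-like polarizable continuum model of toluene at B3LYP-D3(BJ)/def2-SVP, in electronic energy, lowers the barrier, counted from the reactant at its lowest located minimum, by 1.2 kcal/mol. With the other model of that solvent, going from the gas phase to the SMD (solvation model based on density) continuum model of toluene at B3LYP-D3(BJ)/def2-SVP, in electronic energy, lowers the barrier, counted from the reactant at its lowest located minimum, by 1.4 kcal/mol. Turning to the second solvent, going from the gas phase to a conductor-like polarizable continuum model of acetonitrile at B3LYP-D3(BJ)/def2-SVP, in electronic energy, lowers the barrier, counted from the reactant at its lowest located minimum, by 2.3 kcal/mol. With its other model, going from the gas phase to the SMD (solvation model based on density) continuum model of acetonitrile at B3LYP-D3(BJ)/def2-SVP, in electronic energy, lowers the barrier, counted from the reactant at its lowest located minimum, by 2.7 kcal/mol.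

That leaves the end of the path. The step has a reaction energy of 0.0 kcal/mol in electronic energy between the minima at the two ends of the path at B3LYP-D3(BJ)/def2-SVP in the gas phase. The path shows a reaction energy of 0.0 kcal/mol in electronic energy between the minima at the two ends of the path at ωB97M-V/def2-TZVP//B3LYP-D3(BJ)/def2-SVP in the gas phase.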